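In `CC(=O)[CH:1]=[N+:9]=[N-:5]`, an acetyl group sits on the diazo carbon C1, which also bears one hydrogen and a double bond to N9; N9 carries the formal positive charge and the terminal nitrogen N5 the formal negative charge. In `CCS(=O)(=O)[C:4]#[N:8]`, an ethylsulfonyl group sits on the cyano carbon C4, which is triply bonded to N8. The step as drawn is `CC(=O)[CH:1]=[N+:9]=[N-:5].CCS(=O)(=O)[C:4]#[N:8]>>CCS(=O)(=O)[C:4]1=[N:8][N:5]=[N:9][C@H:1]1C(C)=O`. As drawn, from left to right, this step is a 1,3-dipolar cycloaddition of a diazo compound to a cyano group. Two bonds form: C1-C4 joins the diazo carbon to the cyano carbon, and N5-N8 joins the terminal diazo nitrogen to the cyano nitrogen. C1-N9 drops to a single bond, and C4-N8 drops to a double bond. The product `CCS(=O)(=O)[C:4]1=[N:8][N:5]=[N:9][C@H:1]1C(C)=O` contains a new five-membered ring of C1, C4, N8, N5 and N9 and shows no formal charges as drawn. C1 now bears hydrogen, the acetyl group, N9 and C4, and is a stereocentre as drawn; C4 bears the ethylsulfonyl group, C1 and N8. Electronic energies in the gas phase, barriers from the separated molecules; both levels on geometries from B3LYP-D3(BJ)/def2-SVP. 12.7 kcal/mol at B3LYP/def2-SVP, 4.2 kcal/mol at B3LYP-D3(BJ)/def2-SVP: this step's barrier moves by -8.5 kcal/mol between the two. Computed alike, 57 steps of its class show a median move of -6.8 kcal/mol; eight of ten moves range from -8.7 kcal/mol to -5.2 kcal/mol: this step lies inside that span. The barrier at B3LYP-D3(BJ)/def2-SVP of a next step computed alike is estimated by its barrier at B3LYP/def2-SVP with the class's median added, give or take 1.9 kcal/mol: in eight of ten cases or more a counted step stayed within the allowance. Left as they are, this step's two barriers are 8.5 kcal/mol apart; after the median is added the sum, 5.9 kcal/mol, stands 1.7 kcal/mol away, within the allowance. This step is itself among the 57 steps counted.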